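What could the forecaster see here? Two structures and the bonds that change between them, and not one number from the calculation. Everything else had to come from reasoning, so sit in that seat for a moment and read the drawing with me.

Here is the step: `CC(C)O/[CH:6]=[CH:8]/[CH2:7][B:4]1OCCO1>>CC(C)O[C@H:6]([CH:8]=[CH2:7])[B:4]1OCCO1`.

Look at the left side. The ring on the right of the drawing has five members: one boron, two oxygens and two carbons. Outside that ring, B4 is bonded to C7. C7 is joined to C8 by a single bond, and C8 is joined to C6 by a double bond. C6 carries the isopropoxy group through its oxygen. Now look at the right side. There B4 is bonded to C6, which keeps its isopropoxy group, and the double bond lies between C8 and C7. So the B4-C6 bond forms and the B4-C7 bond breaks. C7-C8 rises to a double bond, and C8-C6 drops to a single bond.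

The step drawn here, read from left to right, is a 1,3-borotropic shift of an allylboron compound.

What would you guess from that alone? The forecaster pictured boron bridging the allyl fragment, partly bonded to C6 and C7 at once. It reasoned that the two oxygens on boron would feed electron density into its empty orbital. That should make boron a weaker acceptor toward the allyl system, and the barrier should go up with it. The forecaster expected a barrier higher than a boron with only carbon substituents would face. The forecaster judged that the oxygen on C6 would lose its conjugation with the double bond. That loss should make the step somewhat uphill. The forecaster concluded that the transition state would be central. It expected the forming bond to C6 to be a bit shorter than the breaking bond to C7.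

Now open the calculation and take the geometry. How long is the new contact? The computed path offers a B4-C6 distance of 1.58 Å at the product end of the path and a B4-C6 distance of 1.82 Å at the transition state. The forecast of 2.12 Å for B4-C6 came out 0.30 Å too long.

And the contact that boron gives up? Here you have a B4-C7 distance of 1.57 Å at the reactant end of the path and a B4-C7 distance of 1.90 Å at the transition state. The forecast of 2.18 Å for B4-C7 came out 0.28 Å too long. Put the two side by side: B4-C6 at the transition state, 1.82 Å, is shorter than B4-C7, 1.90 Å.

Lengths alone leave you short of a measure of progress, so let us bring in the electrons. For what comes next, the bond orders are of Wiberg's kind, in the IAO basis and the charges are IAO charges, at B3LYP-D3(BJ)/def2-SVP. What happens to the charges on the way up? Boron carries 0.50 e on B4 at the reactant end of the path and then 0.46 e on B4 at the transition state. The carbon that boron leaves has -0.39 e on C7 at the reactant end of the path and then -0.37 e on C7 at the transition state. The carbon that receives boron has 0.04 e on C6 at the reactant end of the path and then 0.00 e on C6 at the transition state.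

How far have the bonds come at the saddle point? The two bonds to boron show a B4-C6 bond order of 0.52 and a B4-C7 bond order of 0.48. Along the carbon chain, the same structure has a C7-C8 bond order of 1.28 and a C8-C6 bond order of 1.21. Turn those into progress: B4-C6 stands at 55% of its change in bond order, and B4-C7 stands at 51% of its change in bond order. On average the two forming and breaking bonds stand at 53% of their change in bond order. The calculation also assigns the step a synchronicity of 0.96 at the transition state. The path has a single stage. The blind forecast that the transition state would be central holds: this is a central transition state.

That leaves the energies, and you need the ground rules for them: the level is ωB97M-V/def2-TZVP//B3LYP-D3(BJ)/def2-SVP in the gas phase, the energies are given in electronic energy and a barrier is counted from the reactant at its lowest located minimum, unless something else is named. Where do the two ends of the step lie relative to each other? The calculation has a reaction energy of 8.6 kcal/mol between the reactant and the product, each at its lowest located minimum, in electronic energy at ωB97M-V/def2-TZVP//B3LYP-D3(BJ)/def2-SVP in the gas phase.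

What does a surrounding continuum do to the climb? Try acetonitrile: at B3LYP-D3(BJ)/def2-SVP, in electronic energy, the SMD (solvation model based on density) continuum model of acetonitrile in place of the gas phase moves the barrier, counted from the reactant at its lowest located minimum, by 0.3 kcal/mol: the two values count as about the same. Try toluene: at B3LYP-D3(BJ)/def2-SVP, in electronic energy, the SMD (solvation model based on density) continuum model of toluene in place of the gas phase moves the barrier, counted from the reactant at its lowest located minimum, by 0.1 kcal/mol: the two values count as about the same.

Now the height of the climb itself, method by method. Keeping the structures of the saddle point and of the minima on both sides as B3LYP-D3(BJ)/def2-SVP gave them, the barrier in electronic energy above the reactant at its lowest located minimum in the gas phase is 44.8 kcal/mol at B3LYP-D3(BJ)/def2-SVP, 46.1 kcal/mol at B3LYP-D3(BJ)/6-31G(d), 47.7 kcal/mol at B3LYP-D3(BJ)/def2-TZVP, 41.5 kcal/mol at M06-2X/6-31G(d) and 44.1 kcal/mol at ωB97M-V/def2-TZVP. The blind forecast of 27.0 kcal/mol for the barrier in electronic energy above the reactant at its lowest located minimum at ωB97M-V/def2-TZVP//B3LYP-D3(BJ)/def2-SVP in the gas phase came out 17.1 kcal/mol too low.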